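`O=[C:6]1[CH2:7][C:4](c2ccccn2)=[C:1](Cl)[CH2:2][O:8]1>>O=[C:6]=[O:8].Cl[C:1]([C:4](c1ccccn1)=[CH2:7])=[CH2:2]`

`O=[C:6]1[CH2:7][C:4](c2cccc(Cl)c2)=[C:1](Cl)[CH2:2][O:8]1>>O=[C:6]=[O:8].Clc1cccc([C:4](=[CH2:7])[C:1](Cl)=[CH2:2])c1`

One class holds both reactions shown: taken from left to right as drawn, either one is a retro-hetero-Diels-Alder loss of carbon dioxide from a 3,6-dihydro-2-pyranone to a diene.

The 2-pyridyl member and the 3-chlorophenyl member share one ring on the left-hand side: six atoms, C6, C7, C4, C1, C2 and O8 in that sequence, closed by the bond from O8 back to C6. C6 carries a carbonyl oxygen, C1 carries chlorine, and a double bond joins C4 to C1. On the right-hand side of each reaction stand two molecules: carbon dioxide, made of C6, O8 and the carbonyl oxygen, and an open-chain diene with the carbon chain C7, C4, C1, C2. Two bonds break, C7-C6 and C2-O8, and the ring opens. No new bond joins two atoms that are unbonded on the left-hand side. C7-C4 rises to a double bond, and so does C1-C2; O8-C6 rises to a double bond as well, and C4-C1 drops to a single bond.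

The one group changed is the substituent on C4: a 2-pyridyl ring in the 2-pyridyl member, a 3-chlorophenyl ring in the 3-chlorophenyl member. On the left-hand side it sits on C4, an atom of the double bond to C1 and next to C7, the atom whose bond to C6 breaks. On the right-hand side it sits on the same atom, now an inner diene carbon double-bonded to C7 and next to C1.

Two reaction energies within 1.0 kcal/mol of each other are too close to call; otherwise the more negative one is named as the lower; a reaction energy is, for both members, the difference between the separate, relaxed molecules of the two sides, left-hand side subtracted from right-hand side; structures are not part of the comparison: reactants and products are those optimised at B3LYP-D3(BJ)/def2-SVP for both levels; neither the kind of energy nor the medium changes: each number is an electronic reaction energy in the gas phase. The 2-pyridyl member has a reaction energy of 2.8 kcal/mol at M06-2X/def2-TZVP, the 3-chlorophenyl member one of 1.3 kcal/mol: a difference of 1.5 kcal/mol, and the 3-chlorophenyl member lies lower. At ωB97M-V/def2-TZVP the 2-pyridyl member shows a reaction energy of 2.6 kcal/mol, the 3-chlorophenyl member one of 1.2 kcal/mol; the two differ by 1.4 kcal/mol, with the 3-chlorophenyl member the lower. The difference, the 3-chlorophenyl member's reaction energy less the 2-pyridyl member's, is what a formal exchange would cost or give: the 3-chlorophenyl member's reaction forwards together with the 2-pyridyl member's backwards. From M06-2X/def2-TZVP to ωB97M-V/def2-TZVP, -0.2 kcal/mol is the shift of the 2-pyridyl member's reaction energy and -0.1 kcal/mol that of the 3-chlorophenyl member's; with its sign, the difference is -1.5 kcal/mol before and -1.4 kcal/mol after the change, 0.1 kcal/mol apart. For 387 pairs from 306 reactions of the class, one reaction energy shifts by 0.3 kcal/mol and a pair's difference by 0.3 kcal/mol (median sizes); in eight pairs out of ten the difference changes by 0.6 kcal/mol at most; a lower member is named at M06-2X/def2-TZVP in 272 pairs; at ωB97M-V/def2-TZVP that member stays lower in 255, gives way in none, and the call is too close in 17; this pair was itself counted. For a pair of the class that was not counted, take the difference as it stands at M06-2X/def2-TZVP and use that value at ωB97M-V/def2-TZVP: eight pairs out of ten stay within 0.6 kcal/mol; of the 272 ranked pairs the ranking survives in 255; in this class one reaction energy alone shifts no more than a difference changes: 0.3 kcal/mol against 0.3 kcal/mol in the median; what is measured is the change of level, not the error of either level. For this pair the rule is off by 0.1 kcal/mol, a miss within the 0.6 kcal/mol that covers eight pairs in ten; the ranking is the same both times: the 3-chlorophenyl member lies lower at M06-2X/def2-TZVP and at ωB97M-V/def2-TZVP.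

How often such an estimate holds was counted on some computed cases of the class; for further cases it may hold less often.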